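The forecaster saw the structures, the bonds that change, the level and the medium. It saw no number of the calculation: no energy, no length, no bond order. I start where it started, with the drawing. Here is the step as drawn: `[SH-:5].CC(C)[CH2:4][S+:9](C)C>>CC(C)[CH2:4][SH:5].C[S:9]C`. As drawn, from left to right, this step is a bimolecular nucleophilic substitution at an onium salt by an anion. Partner A is `[SH-:5]`, which bears S5, and partner B is `CC(C)[CH2:4][S+:9](C)C`, which bears C4 and S9.

I read the drawing atom by atom. Partner A is one sulfur with one hydrogen and a negative charge. Partner B has a positive sulfur, S9, with three carbons on it: two methyl groups and the methylene C4. C4 is joined to a branched carbon that carries two methyl groups. On the right side, S5 bears a hydrogen and C4, and S9 is neutral with its two methyl groups. Three atoms matter: S5, C4 and S9. S5-C4 forms. C4-S9 breaks.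

Now the forecast. The forecaster reasoned that an anion meeting a cation would cancel the charge, and that the step would be exothermic. It reasoned that S9 would depart readily, relieving its positive charge and leaving a stable neutral sulfide. The forecaster thought that C4-S9 would be weakened from the outset. It expected that bond to be stretched only part of the way at the transition state. The forecaster argued that partner A would be soft and polarizable, and that it would tolerate a long partial bond to C4. S5-C4 should therefore still be long at the transition state. The forecaster judged that the branched carbon beside C4 would add a small amount to the barrier. It expected an exothermic step with a ready leaving group to reach an early transition state. The forecaster concluded with a figure for the barrier and a length for each of the two bonds.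

That is the forecast complete. I go to the calculation one item at a time: the path, the bonds, the charge, the orbitals, the energies. The path runs in one stage. The saddle point carries a single imaginary frequency of 409i cm-1.

I commit to the breaking side now. There I find a C4-S9 distance of 1.84 Å at the reactant end of the path, and then a C4-S9 distance of 2.41 Å at the transition state. The forecast of 2.30 Å for C4-S9 is 0.11 Å shorter than the calculated value and counts as a hit.

Next the forming side. Coming back from the product, I find an S5-C4 distance of 1.84 Å at the product end of the path, and then an S5-C4 distance of 2.64 Å at the transition state. The forecast of 2.50 Å for S5-C4 is 0.14 Å shorter than the calculated value and counts as a hit. S5-C4 at the transition state, 2.64 Å, is longer than C4-S9, 2.41 Å. I check the angle at C4. The three reacting atoms make an angle S5-C4-S9 of 157° at the transition state.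

How far have the two bonds come? By bond order is meant the Wiberg bond order in the IAO basis, by charge the IAO charge, at B3LYP-D3(BJ)/ma-def2-SVP (with p functions on hydrogen). The structure has S5-C4 with a bond order of 0.40 at the transition state and C4-S9 with a bond order of 0.43. S5-C4 has made 38% of its change in bond order, and C4-S9 has made 55% of its change in bond order. The two forming and breaking bonds have made 46% of their change in bond order on average. The blind forecast that the transition state would be early does not hold: this is a central transition state.

I follow the charge between the partners. Partner A has given up 0.32 e of charge at the transition state, and partner B has taken up 0.32 e of charge at the transition state.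

Now the frontier orbitals of the two partners. The gap from the HOMO of partner B to the LUMO of partner A at B3LYP-D3(BJ)/ma-def2-SVP (with p functions on hydrogen), 9.6 eV, is larger than the gap from the HOMO of partner A to the LUMO of partner B at B3LYP-D3(BJ)/ma-def2-SVP (with p functions on hydrogen), 5.0 eV.

Energies come last. The setting, unless another is named: electronic energy, ωB97M-V/def2-TZVP//B3LYP-D3(BJ)/ma-def2-SVP (with p functions on hydrogen), a conductor-like polarizable continuum model of acetonitrile, with a barrier measured from the separated molecules; the geometries were optimised in that medium too. For the whole step, the calculation holds a reaction energy of -21.3 kcal/mol at ωB97M-V/def2-TZVP//B3LYP-D3(BJ)/ma-def2-SVP (with p functions on hydrogen) in a conductor-like polarizable continuum model of acetonitrile, in electronic energy, between the separate, relaxed molecules of the two sides. I split the saddle point into its two partners, and the 0.0 kcal/mol of electronic energy to distort partner A, the 24.9 kcal/mol of electronic energy to distort partner B and the electronic interaction energy of -9.8 kcal/mol between them add up to the barrier of 15.1 kcal/mol in electronic energy above the separated molecules at B3LYP-D3(BJ)/ma-def2-SVP (with p functions on hydrogen) in a conductor-like polarizable continuum model of acetonitrile. The figure I settle on is a 19.8 kcal/mol barrier at ωB97M-V/def2-TZVP//B3LYP-D3(BJ)/ma-def2-SVP (with p functions on hydrogen) in a conductor-like polarizable continuum model of acetonitrile, in electronic energy, above the separated molecules. The blind forecast of 11.0 kcal/mol for the barrier in electronic energy above the separated molecules at ωB97M-V/def2-TZVP//B3LYP-D3(BJ)/ma-def2-SVP (with p functions on hydrogen) in a conductor-like polarizable continuum model of acetonitrile lies 8.8 kcal/mol under the calculated value.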